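In `[CH:7]#[N+:1][CH2-:9].c1cncc([C:5]#[CH:6])c1>>c1cncc([C:5]2=[CH:6][CH2:9][N:1]=[CH:7]2)c1`, only hydrogens sit on three of the four carbons that react, and a pyridine ring sits on the fourth. The step drawn here, read from left to right, is a 1,3-dipolar cycloaddition of a nitrile ylide to an alkyne. The nitrile ylide `[CH:7]#[N+:1][CH2-:9]` is a chain of three heavy atoms: C7 bears one hydrogen and is triply bonded to N1, N1 carries a formal positive charge, and C9, the methylene end, carries a formal negative charge. The alkyne `[CH:6]#[C:5]c1cccnc1` is terminal: C6 bears one hydrogen, and C5 is attached to the ring carbon two bonds removed from the pyridine nitrogen. Two bonds form. C7-C5 joins the hydrogen-bearing end of the ylide to the ring-bearing alkyne carbon, and C9-C6 joins the methylene end to the terminal alkyne carbon. The triple bond C5-C6 drops to a double bond. The triple bond at C7 is a double bond in the product `[CH:7]1=[N:1][CH2:9][CH:6]=[C:5]1c1cccnc1`, a five-membered ring of four carbons and one nitrogen, in which N1 and C9 carry no formal charge. No structure was relaxed in a solvent model: each such model acts on the gas-phase geometries as they are; each barrier stands above the separated molecules; every barrier here is an electronic energy at B3LYP-D3(BJ)/def2-SVP. In the gas phase this step's barrier is 6.5 kcal/mol; in a conductor-like polarizable continuum model of toluene it is 7.4 kcal/mol; the shift with the change of medium is +0.9 kcal/mol. With 305 steps of this class counted, the shifts centre on a median of +1.0 kcal/mol, with eight of ten inside +0.6 kcal/mol to +1.4 kcal/mol; this step belongs to those counted and lies within that span. When a further step of the class is taken up, the barrier in the gas phase plus 1.0 kcal/mol serves as the estimate of the one in the conductor-like model of toluene; the margin on that is 0.4 kcal/mol, the span's greatest distance from the median; the margin takes up the spread of the shift: how near a continuum model comes to a real solvent is another matter. For the step at hand, 6.5 kcal/mol plus 1.0 kcal/mol gives 7.5 kcal/mol; computed in the conductor-like model of toluene, the barrier is 7.4 kcal/mol; the two lie 0.1 kcal/mol apart, inside the margin; with nothing added the gap would be 0.9 kcal/mol.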